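`C[CH:4]=[CH2:9].C=[N:2][CH:3](N)[OH:5]`

I start with the ring. Six atoms carry every change here: N2, C3, O5, H5, C9 and C4. I trace it once round. N2 is bonded to C3, C3 to O5, O5 to H5. Then comes a gap across to C9, then the double bond between C9 and C4, then a second gap back to N2.

The two molecules are `C[CH:4]=[CH2:9]` and `C=[N:2][CH:3](N)[OH:5]`. The alkene supplies C4 and C9. The other partner supplies the remaining four ring atoms, with an amino group on C3 and a methylene group on N2.

Now the bookkeeping. C9-H5 forms. C4-N2 forms. H5-O5 breaks. N2-C3 breaks. C3-O5 rises to a double bond. C4-C9 drops to a single bond. What comes out is `C=[N:2][CH:4](C)[CH3:9]` and `N[CH:3]=[O:5]`. I check the atoms: N2 now sits on C4, the former H5 now sits on C9, and C3 keeps its amino group and O5. Good.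

That leaves me with questions. Do the four bonds that form or break change as one, or in sequence? Where on the path does the saddle point stand? How high is it?

Conventions come before any number. I fix that by bond order is meant the Wiberg bond order in the IAO basis, by charge the IAO charge. I also fix that what follows is electronic energy at B3LYP-D3(BJ)/def2-SVP in the gas phase wherever nothing else is named, with each barrier counted from the complex of the two partners.

I go to the top of the path. There I want to see N2 against C4, and H5 between O5 and C9. The calculation finds that at 35% of the stretch of the path in which the bonds change the electronic energy at B3LYP-D3(BJ)/def2-SVP in the gas phase is 43.9 kcal/mol above the complex of the two partners, with C9-H5 at 1.90 Å (bond order 0.16), C4-N2 at 1.63 Å (0.73), H5-O5 at 1.01 Å (0.70), N2-C3 at 1.55 Å (0.83). For the location, the transition state comes at 35% of the stretch of the path in which the bonds change, and judged by how far the bond changes have come, the transition state is early.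

Now the height. The path's own value is a barrier in electronic energy above the complex of the two partners at B3LYP-D3(BJ)/def2-SVP in the gas phase that comes to 43.9 kcal/mol. The second treatment, on the same geometry, returns a barrier in electronic energy above the complex of the two partners at ωB97M-V/def2-TZVP//B3LYP-D3(BJ)/def2-SVP in the gas phase that comes to 49.1 kcal/mol.

Next, the sequence. I take N2 and its new partner as the reference and ask about the hydrogen. In the computed path, along the path C4-N2 changes before C9-H5. What about the two bonds that hold H5? Here along the path C9-H5 and H5-O5 change together. And the old bond of N2? Again, along the path C4-N2 changes before N2-C3. Is there a pause anywhere between these events? On that point, the path runs in one stage.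

One place is left to visit: the product end. There I look at the distance from N2 to C3 and at where H5 has settled. The computed path shows that at 98% of the stretch of the path in which the bonds change the electronic energy at B3LYP-D3(BJ)/def2-SVP in the gas phase is 8.9 kcal/mol below the complex of the two partners, with C9-H5 at 1.10 Å (bond order 0.92), C4-N2 at 1.45 Å (1.00), H5-O5 at 2.05 Å (0.03), N2-C3 at 2.17 Å (0.14).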